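`c1c(ccc(OCc2n([c:2]([Cl:8])c(Br)n2)C)c1)SC.Fc1cc[c:5](cc1)[O-:1]`

The bonds in question are C2-O1 and C2-Cl8, and here they stand in the drawing: `c1c(ccc(OCc2n([c:2]([Cl:8])c(Br)n2)C)c1)SC.Fc1cc[c:5](cc1)[O-:1]>>S(C)c1ccc(cc1)OCc1nc([c:2](n1C)[O:1][c:5]1ccc(cc1)F)Br.[Cl-:8]`. C2-O1 forms. C2-Cl8 breaks. As drawn, the step is an attack of an anion at a halogen-bearing aromatic carbon.

I read the structures next. The substrate has a five-membered ring with two nitrogens. C2 bears Cl8 and is bonded to the ring carbon with the bromine and to the ring nitrogen with the methyl group. O1 carries the negative charge of the 4-fluorophenoxide and is bonded to C5. On the product side Cl8 stands alone as an anion.

How high is the barrier? A second question comes at once: which barrier do I mean? Does the number change from one kind of energy to the next? And where do I put the zero for two partners?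

I need a convention before any number: counting starts at the separate molecules, in gas-phase electronic energy, unless noted. The neural network potential OrbMol v2 supplied both geometries and energies.

I begin with the bare electronic energy. Here the calculation returns a barrier that comes to 3.9 kcal/mol above the isolated molecules, in electronic energy. The path began from one starting conformer.

Next I move to free energy. The treatment of low modes after Grimme gives each vibration an entropy between that of a harmonic oscillator and that of a free rotor, closer to the rotor the softer the vibration, while zero-point energy and enthalpy stay harmonic. The barrier counted from the separate molecules goes up by 13.7 kcal/mol as free energy (Grimme's treatment of low modes, at 298 K and 1 atm) takes the place of electronic energy. The step now carries a barrier that comes to 17.6 kcal/mol above the isolated molecules, in free energy.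

Now the zero. Two partners give me two choices: the isolated molecules, or the two partners as one bound pair. The electronic barrier is 24.3 kcal/mol higher from the complex of the two partners than from the isolated molecules. The same saddle point then carries a barrier that comes to 28.2 kcal/mol above the two partners' complex, in electronic energy. The fourth number for it is a barrier that comes to 27.7 kcal/mol above the partners' complex, in free energy.

Where does the step lead? It has a reaction energy of -14.6 kcal/mol between the two end minima, with the products together as one complex (a count from the complex of the reactants, not from the separate molecules), in electronic energy. The potential imitates ωB97M-V in def2-TZVPD. The energy of the saddle point was lowered by three tenths of a kcal/mol, to agree with DFT on steps of this kind.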